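Reading the drawing outward from the reacting atoms, a methyl group sits on the carbonyl carbon and a cyclopropyl group sits on the silicon: `C[C:2](=[O:3])[SiH2:1]C1CC1>>C[C:2][O:3][SiH2:1]C1CC1`. As drawn, from left to right, this step is a 1,2-shift of silicon from carbon to oxygen in an acylsilane. The reactant is an acetyl group bound through its carbonyl carbon to silicon, where a plain ketone has a second carbon group. C2 is that carbonyl carbon. It carries three partners: the methyl group, O3 through a double bond, and Si1 through a single bond. O3 is bound to C2 alone. Si1 has four bonds: one to C2, one to a carbon of the cyclopropyl group, and two to hydrogen atoms. The cyclopropyl group is a three-membered carbon ring joined to silicon through one of its carbons, and none of its bonds changes in this step. The methyl group keeps its place on C2, and the two hydrogen atoms keep theirs on Si1. Neither side of the drawing has a formal charge.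

All the changes lie among Si1, C2 and O3. The Si1-C2 bond breaks. The new Si1-O3 bond forms. C2-O3 drops to a single bond. What is new in the product is the silicon-oxygen link: O3 now bridges C2 and Si1, and C2 now bears the methyl group and O3 alone, a carbene carbon as drawn, with two bonds and no hydrogen. Barriers from the reactant at its lowest located minimum, in electronic energy, in the gas phase, on geometries optimised at B3LYP-D3(BJ)/def2-SVP. At M06-2X/def2-TZVP this step's barrier is 28.2 kcal/mol, at ωB97M-V/def2-TZVP 27.9 kcal/mol: a move by -0.3 kcal/mol. For that change the class's median is -0.2 kcal/mol over 77 steps computed alike; eight of ten lie between -0.4 kcal/mol and 0.0 kcal/mol; this step lies inside that span. A small median move, -0.2 kcal/mol: what counts on a next step of this class computed alike is the allowance, 0.2 kcal/mol around the barrier at M06-2X/def2-TZVP with the median added: it held in eight of ten or more of these steps. This step's own sum, 28.0 kcal/mol, misses its barrier at ωB97M-V/def2-TZVP by 0.1 kcal/mol: within the allowance; with nothing added the two barriers lie 0.3 kcal/mol apart; this step is one of the 77 steps counted.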